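`CC(C)[C:10]([C:4](C)=[O:7])=[C:9]=[O:3].[CH2:6]=[O:2]`

An isopropyl group and an acetyl group sit on C10 of `CC(C)[C:10]([C:4](C)=[O:7])=[C:9]=[O:3]`, right next to the ketene carbon C9, which carries O3. The partner is formaldehyde, `[CH2:6]=[O:2]`, with two hydrogens on its carbon C6, and the product is `CC(C)[C:10]1=[C:4](C)[O:7][CH2:6][O:2][C:9]1=[O:3]`.

The step drawn here, read from left to right, is a [4+2] cycloaddition of an alpha-oxoketene with a carbonyl compound to a 1,3-dioxin-4-one.

On the ketene side, the reacting chain runs O7, C4, C10, C9, with the acetyl oxygen O7 at one end and the ketene carbon C9 at the other. Formaldehyde bridges those two ends through C6 and O2. Two bonds form: O7-C6 forms between the acetyl oxygen and the formaldehyde carbon, and C9-O2 forms between the ketene carbon and the formaldehyde oxygen. O7-C4 drops to a single bond, C6-O2 drops to a single bond, and C10-C9 drops to a single bond, while C4-C10 rises to a double bond. The product has a six-membered ring with two oxygens in it and a third oxygen outside it as a carbonyl oxygen. In that product C6 is a methylene carbon between O7 and O2, C9 is an ester carbon bearing O3 and O2, and C4 bears a methyl group.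

A reaction energy is the difference between the separate, relaxed molecules of the two sides; the comparison is of electronic energies in the gas phase; one set of geometries, optimised at B3LYP-D3(BJ)/def2-SVP, serves both levels.

At M06-2X/def2-TZVP this step's reaction energy is -36.5 kcal/mol; at ωB97M-V/def2-TZVP it is -34.7 kcal/mol: the reaction energy shifts by +1.8 kcal/mol.

For this class (473 counted steps), the shift has a median of +1.9 kcal/mol, eight of ten from +1.2 kcal/mol to +2.5 kcal/mol; this step, one of those counted, lies inside that span.

With a further step of this class in hand, the reaction energy at ωB97M-V/def2-TZVP is estimated as the one at M06-2X/def2-TZVP plus 1.9 kcal/mol, give or take 0.7 kcal/mol (how far that span reaches from its median); such a margin covers the move from one level to the other and says nothing of the error left at the second.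

For this step the rule yields -36.5 kcal/mol plus 1.9 kcal/mol, that is -34.6 kcal/mol, against -34.7 kcal/mol at ωB97M-V/def2-TZVP, 0.1 kcal/mol away, inside the margin.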